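What does it cost to split one molecule into the two products of this reaction? `CCOC(=O)C1=C(N=C(N2C1=NCC2)c1ccccc1)N(c1ccccc1OC)[C:5](=[O:2])[O:7][C:3](C)(C)[CH3:8]>>[OH:2][C:5](N(C1=C(C(OCC)=O)C2N(C(c3ccccc3)=N1)CCN=2)c1c(cccc1)OC)=[O:7].C[C:3](=[CH2:8])C`

As drawn, the step is a loss of isobutene from a tert-butyl carbamate.

Which bonds have to change? Two bonds break, O7-C3 and C8-H8, and one forms, O2-H8. In the reactant H8 is bonded to C8; in the product it is bonded to O2. C5-O2 becomes single, while C5-O7 and C3-C8 each rise to a double bond. The drawing has one molecule on the reactant side and no second reagent.

Which groups stand on the reacting atoms? C3 carries O7, C8 and two methyl groups, and C8 is a third methyl carbon. C5 carries O2, O7 and a nitrogen. That nitrogen also bears a methoxyphenyl ring and a fused bicyclic ring system with an ethyl ester and a phenyl group.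

How long are the two bonds that break in the reactant? The optimised structure has O7-C3 at 1.46 Å at the path's start and a C8-H8 distance of 1.09 Å at the reactant end of the path.

What distances separate the reacting atoms at the transition state, where H8 stands between C8 and O2? The calculation places O2-H8 at 1.40 Å and O7-C3 at 2.21 Å and C8-H8 at 1.25 Å in the transition structure. For the bond that forms, the computed structure of the product has O2-H8 at 0.98 Å in the path's last minimum.

Distances leave one question open: what bonding do these atoms share at the transition state? Now to the bonding: GFN2-xTB yielded the Wiberg bond orders. The three bonds drawn as forming or breaking carry O2-H8 with a bond order of 0.27 in the transition structure, O7-C3 with a bond order of 0.18 and C8-H8 with a bond order of 0.55.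

What about the two carbon-oxygen bonds at C5, one drawn double and the other drawn single in the reactant? The computed saddle point has C5-O2 with a bond order of 1.36 in the transition state and C5-O7 with a bond order of 1.48.

And the bond between C3 and C8, drawn single in the reactant and double in the alkene? The calculation yields C3-C8 with a bond order of 1.36 at the saddle point.

How high, then, is this arrangement of atoms, and where do the products lie?

Behind both geometries and energies stands a neural network potential named OrbMol v2. The potential approximates ωB97M-V in def2-TZVPD. A small network trained on related steps at the potential's target DFT level corrected the electronic energies.

Gas-phase electronic energy is meant, measured from the starting minimum.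

For this step the calculation finds a barrier that comes to 40.6 kcal/mol. The two products come out with an 11.9 kcal/mol reaction energy, from one end of the path to the other, with the products still together as one complex. One initial conformer stands behind the barrier. Electronic energies contain no zero-point energy, while a hydrogen moves in this step.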